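Groups first. In `CC[C:2](C)=[N+:3]=[N-:6]`, C2 carries a methyl and an ethyl group and is double-bonded to N3, and N6 is the terminal nitrogen. In `C[C:4]#[C:1]c1cccnc1`, C4 carries a methyl group and C1 carries a pyridine ring. Drawn in full, the step is `CC[C:2](C)=[N+:3]=[N-:6].C[C:4]#[C:1]c1cccnc1>>CC[C@:2]1(C)[N:3]=[N:6][C:4](C)=[C:1]1c1cccnc1`.

The step drawn here, read from left to right, is a 1,3-dipolar cycloaddition of a diazo compound to an alkyne.

Reading the drawing: two bonds form, C2-C1 and N6-C4. C2-N3 drops to a single bond, and C1-C4 drops to a double bond. The product as drawn has a five-membered ring made of C2, N3, N6, C4 and C1, with the methyl and ethyl groups both on C2.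

At the saddle point the reacting atoms form a ring of five atoms. That saddle point and the minima on both sides were optimised at B3LYP-D3(BJ)/def2-SVP, and every other level here is a single point on those geometries. So, for my notes: how high is the saddle point at each level? And how far does each number lie from the one at the geometry's own level?

A convention to keep in mind: unless something else is named, an energy here is an electronic energy at B3LYP-D3(BJ)/def2-SVP in the gas phase and a barrier is counted from the separated molecules.

Home ground first: the step carries a barrier of 8.2 kcal/mol above the separated molecules, in electronic energy at B3LYP-D3(BJ)/def2-SVP in the gas phase. Single points on the same structures then give a barrier of 18.2 kcal/mol above the separated molecules, in electronic energy at B3LYP/6-31G(d)//B3LYP-D3(BJ)/def2-SVP in the gas phase. Next on my list comes a barrier of 9.8 kcal/mol above the separated molecules, in electronic energy at PBE0-D3(BJ)/def2-TZVP//B3LYP-D3(BJ)/def2-SVP in the gas phase. After that there is a barrier of 10.9 kcal/mol above the separated molecules, in electronic energy at M06-2X/6-311+G(d,p)//B3LYP-D3(BJ)/def2-SVP in the gas phase. The list closes with one functional at two basis sets: a barrier of 11.0 kcal/mol above the separated molecules, in electronic energy at ωB97X-D/def2-SVP//B3LYP-D3(BJ)/def2-SVP in the gas phase, and a barrier of 11.2 kcal/mol above the separated molecules, in electronic energy at ωB97X-D/6-311+G(d,p)//B3LYP-D3(BJ)/def2-SVP in the gas phase.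

Now the product side, in the same order of levels. The list opens with a reaction energy of -54.9 kcal/mol between the separate, relaxed molecules of the two sides, in electronic energy at B3LYP-D3(BJ)/def2-SVP in the gas phase. Then comes a reaction energy of -46.4 kcal/mol between the separate, relaxed molecules of the two sides, in electronic energy at B3LYP/6-31G(d)//B3LYP-D3(BJ)/def2-SVP in the gas phase. The third entry is a reaction energy of -59.6 kcal/mol between the separate, relaxed molecules of the two sides, in electronic energy at PBE0-D3(BJ)/def2-TZVP//B3LYP-D3(BJ)/def2-SVP in the gas phase. The fourth is a reaction energy of -57.0 kcal/mol between the separate, relaxed molecules of the two sides, in electronic energy at M06-2X/6-311+G(d,p)//B3LYP-D3(BJ)/def2-SVP in the gas phase. The last pair is a reaction energy of -61.6 kcal/mol between the separate, relaxed molecules of the two sides, in electronic energy at ωB97X-D/def2-SVP//B3LYP-D3(BJ)/def2-SVP in the gas phase, and a reaction energy of -60.1 kcal/mol between the separate, relaxed molecules of the two sides, in electronic energy at ωB97X-D/6-311+G(d,p)//B3LYP-D3(BJ)/def2-SVP in the gas phase.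

Back to the barrier, each level set against the geometry's own, same order again. Taking the list from the top, from B3LYP-D3(BJ)/def2-SVP to B3LYP/6-31G(d)//B3LYP-D3(BJ)/def2-SVP the barrier, counted from the separated molecules, rises by 10.0 kcal/mol; both barriers are in electronic energy in the gas phase. Next, from B3LYP-D3(BJ)/def2-SVP to PBE0-D3(BJ)/def2-TZVP//B3LYP-D3(BJ)/def2-SVP the barrier, counted from the separated molecules, rises by 1.6 kcal/mol; both barriers are in electronic energy in the gas phase. Then, from B3LYP-D3(BJ)/def2-SVP to M06-2X/6-311+G(d,p)//B3LYP-D3(BJ)/def2-SVP the barrier, counted from the separated molecules, rises by 2.7 kcal/mol; both barriers are in electronic energy in the gas phase. For the first of the two basis sets, from B3LYP-D3(BJ)/def2-SVP to ωB97X-D/def2-SVP//B3LYP-D3(BJ)/def2-SVP the barrier, counted from the separated molecules, rises by 2.8 kcal/mol; both barriers are in electronic energy in the gas phase. And for the second, from B3LYP-D3(BJ)/def2-SVP to ωB97X-D/6-311+G(d,p)//B3LYP-D3(BJ)/def2-SVP the barrier, counted from the separated molecules, rises by 3.0 kcal/mol; both barriers are in electronic energy in the gas phase.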